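`O=[C:8]=[C:5](Br)Br.[CH:9]#[CH:3]`

Two bromine atoms sit on C5. Next to it stands C8, which bears the oxygen. In the partner, C3 and C9 each carry one hydrogen and are joined by a triple bond. The reaction as drawn is `O=[C:8]=[C:5](Br)Br.[CH:9]#[CH:3]>>O=[C:8]1[C:5](Br)(Br)[CH:3]=[CH:9]1`.

The step drawn here, read from left to right, is a [2+2] cycloaddition of a ketene with an alkyne to a cyclobutenone.

Two new bonds are drawn, C5-C3 and C8-C9. In the same step C5-C8 drops to a single bond and C3-C9 drops to a double bond. The drawn product holds a four-membered ring.

Which carbon should react most readily? The forecaster reasoned that C8 would be the reactive site of the ketene. It expected an alkyne carbon to attack C8 and C5 to trail behind. The two bromines on C5 should make C8 more electrophilic still, so C8-C9 would run further in front of C5-C3.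

How hard should the step be? The forecaster reasoned that unpolarized acetylene would be a weak nucleophile. It expected the bromines to help the ketene, and it thought the forming four-membered ring would work against the step. It guessed a figure for the barrier from these points.

What shape should the path have? The forecaster assumed a strongly exothermic step, and it judged the transition state central with one bond ahead of the other. A single transition state should lie on the path, with C5-C3 closing on its downhill side. The forecaster concluded that this would be one stage with no hidden intermediate.

Now to the calculation. Bond orders are Wiberg bond orders in the IAO basis. Barriers are counted from the complex of the two partners; unless something else is named they are given in electronic energy, in the gas phase, at B3LYP-D3(BJ)/def2-SVP.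

Where does the transition state lie? The transition state comes at 22% of the stretch of the path in which the bonds change. The blind forecast that the transition state would be central does not hold: judged by how far the bond changes have come at the transition state, 35% on average (under 40% early, over 60% late), the transition state is early; the per cent of the stretch says where it lies on the way, which is another measure.

How high is the transition state? The calculation gives a barrier in electronic energy above the complex of the two partners at ωB97M-V/def2-TZVP//B3LYP-D3(BJ)/def2-SVP in the gas phase that comes to 28.1 kcal/mol. Next comes a barrier in electronic energy above the complex of the two partners at B3LYP-D3(BJ)/def2-SVP in the gas phase that comes to 22.4 kcal/mol. The blind forecast of 25.0 kcal/mol for the barrier in electronic energy above the complex of the two partners at B3LYP-D3(BJ)/def2-SVP in the gas phase lies 2.6 kcal/mol over the calculated value.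

Now the atoms C5, C3, C8 and C9: 25% into the stretch of the path in which the bonds change, the electronic energy at B3LYP-D3(BJ)/def2-SVP in the gas phase stands at 22.2 kcal/mol above the complex of the two partners; C5-C3 is 2.81 Å long (bond order 0.20), C8-C9 is 1.67 Å long (0.64).

Do the two new bonds change together or one after the other? The blind forecast that C8-C9 would change before C5-C3 along the path holds: along the path C5-C3 lags behind C8-C9. C8-C9 is half changed at 21% of the stretch of the path in which the bonds change, and C5-C3 is half changed at 67% of that stretch.

C5-C3 is the bond to watch from here: 76% into the stretch of the path in which the bonds change, the electronic energy at B3LYP-D3(BJ)/def2-SVP in the gas phase stands at 11.9 kcal/mol above the complex of the two partners; C5-C3 is 2.14 Å long (bond order 0.63), C8-C9 is 1.52 Å long (0.91). At 76% of that stretch the path is not yet at its end: the energy there lies 62.6 kcal/mol above the minimum at the product end of the path. The calculation finds a -50.7 kcal/mol reaction energy in electronic energy between the minima at the two ends of the path at B3LYP-D3(BJ)/def2-SVP in the gas phase.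

How many stages does the path run in? The blind forecast that the path would run in one stage holds: the path runs in one stage.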